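Which bonds have to be made and broken here? The drawing gives the answer: `C/[CH:6]=[CH:9]/[CH:1]=[CH2:5].Fc1ccc(C[CH:7]=[O:4])cc1>>C[C@@H:6]1[CH:9]=[CH:1][CH2:5][O:4][C@H:7]1Cc1ccc(F)cc1`. Two bonds form, C6-C7 and C5-O4, and none of the drawn bonds breaks outright. C7-O4 drops to a single bond. C6-C9 drops to a single bond, and so does C1-C5. C9-C1 rises to a double bond. The four atoms C6, C9, C1 and C5 and the two atoms C7 and O4 close up into the six-membered ring of the product. The methyl group stays on C6 and the fluorinated benzyl arm stays on C7. As drawn, from left to right, this step is a hetero-Diels-Alder reaction of a diene with a heterodienophile.

The geometries come from B3LYP-D3(BJ)/def2-SVP: the saddle point and the minima on both sides were optimised there, in the gas phase. At the saddle point the reacting atoms form a ring of six atoms, and the shape is exo. Every other level here is a single point on those same structures. How high is the barrier on them? How far does that number differ from level to level? And what do the two ends of the step come to? Unless something else is named, an energy here is an electronic energy at B3LYP-D3(BJ)/def2-SVP in the gas phase and a barrier is counted from the separated molecules.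

Take the three single-point levels one at a time, beginning with the differences. With B3LYP-D3(BJ)/def2-SVP as the reference, B3LYP/def2-SVP//B3LYP-D3(BJ)/def2-SVP gives a barrier, counted from the separated molecules, that is 11.3 kcal/mol higher, in electronic energy in the gas phase. Next in line, with B3LYP-D3(BJ)/def2-SVP as the reference, M06-2X/6-31G(d)//B3LYP-D3(BJ)/def2-SVP gives a barrier, counted from the separated molecules, that is 2.2 kcal/mol higher, in electronic energy in the gas phase. And for the third of them, with B3LYP-D3(BJ)/def2-SVP as the reference, ωB97M-V/def2-TZVP//B3LYP-D3(BJ)/def2-SVP gives a barrier, counted from the separated molecules, that is 6.5 kcal/mol higher, in electronic energy in the gas phase.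

Now the barriers themselves, in the same order. The optimised structures start the list with a barrier of 19.7 kcal/mol above the separated molecules, in electronic energy at B3LYP-D3(BJ)/def2-SVP in the gas phase. The first single point gives a barrier of 31.0 kcal/mol above the separated molecules, in electronic energy at B3LYP/def2-SVP//B3LYP-D3(BJ)/def2-SVP in the gas phase. The second gives a barrier of 21.9 kcal/mol above the separated molecules, in electronic energy at M06-2X/6-31G(d)//B3LYP-D3(BJ)/def2-SVP in the gas phase. The third gives a barrier of 26.2 kcal/mol above the separated molecules, in electronic energy at ωB97M-V/def2-TZVP//B3LYP-D3(BJ)/def2-SVP in the gas phase.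

What about the whole step, from the diene and the aldehyde to the ring? The calculation arrives at a -26.2 kcal/mol reaction energy between the separate, relaxed molecules of the two sides, in electronic energy at B3LYP-D3(BJ)/def2-SVP in the gas phase. The first single point has a -17.3 kcal/mol reaction energy between the separate, relaxed molecules of the two sides, in electronic energy at B3LYP/def2-SVP//B3LYP-D3(BJ)/def2-SVP in the gas phase. The second has a -32.8 kcal/mol reaction energy between the separate, relaxed molecules of the two sides, in electronic energy at M06-2X/6-31G(d)//B3LYP-D3(BJ)/def2-SVP in the gas phase. The third has a -26.9 kcal/mol reaction energy between the separate, relaxed molecules of the two sides, in electronic energy at ωB97M-V/def2-TZVP//B3LYP-D3(BJ)/def2-SVP in the gas phase.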